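Look at the reactant `C=[C:3]([O:6][CH3:5])[NH:2]N` and see what sits around the reacting atoms. C3 is one end of a carbon-carbon double bond, and it carries two heteroatom groups: a methoxy group through O6 and a hydrazine group through N2. O6 is bonded to C3 and to the methyl carbon C5. N2 carries one hydrogen and an amino nitrogen besides its bond to C3.

Now set the products beside it: `N[NH:2][CH3:5]` and `C=[C:3]=[O:6]`. What has to change? The methyl carbon C5 is bonded to N2 in the product, so C5-N2 forms. C5-O6 breaks, and N2-C3 breaks. C3-O6 rises to a double bond, and you are left with a ketene and a methylated hydrazine. Which atoms make up the reacting ring? C5, N2, C3 and O6, a ring of four atoms at the transition state, with the methyl group held between oxygen and nitrogen.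

That leaves you with questions the drawing cannot answer. How long are the two contacts of the methyl carbon at the saddle point? How far has each of the three bonds come? How high is the barrier?

The saddle point and the energies are the RGD1 data set's: electronic energies at B3LYP-D3/TZVP in the gas phase, each side as the set optimised it, each molecule on its own. The set assigned the saddle point to this reaction with a trained classifier and reports no path followed from it at a DFT level. Bond orders (Wiberg, IAO basis) and IAO charges are ours, at B3LYP-D3(BJ)/def2-SVP on the set's geometries.

Take the geometry to begin with. The optimised saddle point has lengths of 2.18 Å for C5-N2 and 2.13 Å for C5-O6 and 1.46 Å for N2-C3 at the transition state. Do the bond orders tell you how the methyl carbon is held? The calculation finds a C5-N2 bond order of 0.39 and a C5-O6 bond order of 0.38. And the bond from nitrogen to the ketene carbon? Here the bond order of N2-C3 at the transition state, 0.93, is larger than that of C5-O6, 0.38.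

How far has each bond come, as a share of its own change? For the two breaking bonds, C5-O6 has made 60% of its change in bond order at the transition state, and N2-C3 has made 16% of its change in bond order. For the forming bond, C5-N2 has made 37% of its change in bond order. Comparing the two bonds of the methyl carbon, C5-O6 is further along than C5-N2 at the transition state. What of the carbonyl that is being made? The computed structure shows a C3-O6 bond order of 1.30 at the transition state. For the whole picture, on average the three forming and breaking bonds stand at 38% of their change in bond order, and this is an early transition state.

Now you can ask about the energies. How high is the climb? The computed result is a barrier above the reactant that comes to 63.7 kcal/mol. How do the two sides compare? Between them stands a 10.4 kcal/mol reaction energy. And for the back reaction, ketene plus methylhydrazine, you have a 53.3 kcal/mol reverse barrier above the separate products.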